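The step joins two small molecules, `O[CH:9]=[O:5]` and `[H]/[N:2]=[C:1](\C)N`, into the product `C[C@@:1]1(N)[O:5][C@@H:9](O)[NH:2]1`. In the acid, C9 carries one hydrogen and a hydroxyl group and is doubly bonded to O5. In the amidine, C1 carries a methyl group and an amino group and is doubly bonded to N2, which holds a single hydrogen. The product is a ring in which C1 is joined to O5 and N2 is joined to C9. Two bonds are therefore new: N2-C9 forms and C1-O5 forms. In the same step C9-O5 drops to a single bond, and C1-N2 drops to a single bond. All substituents stay where they were: the methyl and amino groups on C1, the hydroxyl group and the hydrogen on C9, the hydrogen on N2. At the saddle point the reacting atoms C1, N2, C9 and O5 form a ring of four atoms.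

The geometries of the saddle point and of the minima on both sides were optimised at B3LYP-D3(BJ)/def2-SVP in the gas phase; each further level enters as a single point on those geometries. How high is the barrier of this ring closure, and by how much does the number move when the level is changed? An energy needs a convention: barriers are counted from the separated molecules; unless something else is named they are given in electronic energy, in the gas phase, at B3LYP-D3(BJ)/def2-SVP.

The geometry's own level gives a 34.0 kcal/mol barrier in electronic energy above the separated molecules at B3LYP-D3(BJ)/def2-SVP in the gas phase. With the same functional and the dispersion term left out, the calculation gives a 38.4 kcal/mol barrier in electronic energy above the separated molecules at B3LYP/def2-SVP//B3LYP-D3(BJ)/def2-SVP in the gas phase. For the next functional, with the triple-zeta basis set, the calculation gives a 36.2 kcal/mol barrier in electronic energy above the separated molecules at M06-2X/def2-TZVP//B3LYP-D3(BJ)/def2-SVP in the gas phase. The remaining functional, with that same basis set, yields a 34.9 kcal/mol barrier in electronic energy above the separated molecules at ωB97M-V/def2-TZVP//B3LYP-D3(BJ)/def2-SVP in the gas phase.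

The shifts against the geometry's own level come in the same order. For the dispersion term, the calculation finds that at B3LYP-D3(BJ)/def2-SVP, in electronic energy, the D3(BJ) dispersion term lowers the barrier, counted from the separated molecules, by 4.4 kcal/mol. For the second functional, going from B3LYP-D3(BJ)/def2-SVP to M06-2X/def2-TZVP//B3LYP-D3(BJ)/def2-SVP, in electronic energy in the gas phase, raises the barrier, counted from the separated molecules, by 2.2 kcal/mol. For the third, going from B3LYP-D3(BJ)/def2-SVP to ωB97M-V/def2-TZVP//B3LYP-D3(BJ)/def2-SVP, in electronic energy in the gas phase, moves the barrier, counted from the separated molecules, by 0.9 kcal/mol, which counts as about the same.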